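`Fc1ccc([C:6]#[N+:3][CH2-:9])cc1.COC(=O)C[C:5]#[CH:7]>>COC(=O)C[C:5]1=[CH:7][CH2:9][N:3]=[C:6]1c1ccc(F)cc1`

`[CH:6]#[N+:3][CH2-:9].COC(=O)C[C:5]#[CH:7]>>COC(=O)C[C:5]1=[CH:7][CH2:9][N:3]=[CH:6]1`

Read from left to right, both reactions drawn here are of one class: each is a 1,3-dipolar cycloaddition of a nitrile ylide to an alkyne.

The one change between the two structures is the group on C6: the 4-fluorophenyl member carries a benzene ring there, bonded to C6 through one ring carbon and bearing fluorine on the ring carbon opposite, and the hydrogen member carries a hydrogen atom. The ylide in each member is a chain of three atoms, C6, N3 and C9, with a triple bond from C6 to N3, a formal plus charge on N3 and a formal minus charge on C9, a methylene end. The partner in both members is one molecule, a terminal alkyne carrying a methyl ester. C7 is its terminal carbon, with one hydrogen; C5 is its inner carbon, joined through a methylene group to the carbonyl carbon of the ester.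

Two bonds form in both members: C6-C5 and C9-C7. C5-C7, a triple bond in the alkyne, stands as a double bond in the product, and the carbon-nitrogen triple bond of the ylide stands as a carbon-nitrogen double bond. No bond breaks. C6, the atom that bears the changed group, is one end of a new bond.

Each product is a neutral molecule with a five-membered ring of one nitrogen and four carbons. Going round that ring, N3 is joined to C6, C6 to C5, C5 to C7, C7 to C9 and C9 to N3. The ester arm stays on C5.

Electronic energy and the gas phase apply to every barrier here; the geometries come from B3LYP-D3(BJ)/def2-SVP for both levels; a gap is called only where it is larger than 1.0 kcal/mol; either member's barrier starts from the separated molecules.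

The 4-fluorophenyl member comes to a barrier of 2.3 kcal/mol at B3LYP-D3(BJ)/def2-SVP, the hydrogen member to one of 5.2 kcal/mol; the 4-fluorophenyl member's is the lower by 2.9 kcal/mol.

The 4-fluorophenyl member's barrier stands at 4.9 kcal/mol and the hydrogen member's at 6.7 kcal/mol at B3LYP-D3(BJ)/def2-TZVP: the 4-fluorophenyl member has the lower barrier, by 1.8 kcal/mol.

The change from B3LYP-D3(BJ)/def2-SVP to B3LYP-D3(BJ)/def2-TZVP moves the 4-fluorophenyl member's barrier by +2.6 kcal/mol and the hydrogen member's by +1.5 kcal/mol; the gap between the two, counted as the hydrogen member's barrier less the 4-fluorophenyl member's, changes from +2.9 kcal/mol to +1.8 kcal/mol, by 1.1 kcal/mol.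

With 242 pairs of 245 reactions of this class counted, a single barrier moves by a median of 1.6 kcal/mol, the gap of a pair by a median of 0.2 kcal/mol, signs left aside; eight of ten gaps stay within 0.6 kcal/mol; where the gap is called at B3LYP-D3(BJ)/def2-SVP, in 167 pairs, the order holds at B3LYP-D3(BJ)/def2-TZVP in 149, turns in none and is too close to call in 18; this pair is among those counted.

As for a further pair of this class, what the gap is at B3LYP-D3(BJ)/def2-SVP serves as the estimate at B3LYP-D3(BJ)/def2-TZVP, and eight of ten stay within 0.6 kcal/mol of that; a single barrier is another matter: its median move, 1.6 kcal/mol, is at least twice the gap's, 0.2 kcal/mol; the 0.6 kcal/mol comes from the spread of the gaps' moves and says nothing of the error of either level.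

Here the gap moves by 1.1 kcal/mol, which is beyond the allowance of 0.6 kcal/mol; the order of the two holds, with the 4-fluorophenyl member the lower at B3LYP-D3(BJ)/def2-SVP as at B3LYP-D3(BJ)/def2-TZVP.

How often such an estimate holds was counted on some computed cases of the class; for further cases it may hold less often.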